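`CO[C:7]1=[CH:6][CH:3]=[CH:8][CH2:1][S:9](=O)(=O)[CH2:4]1>>CO[C:7](/[CH:6]=[CH:3]\[CH:8]=[CH2:1])=[CH2:4].O=[S:9]=O`

`N#C[C:7]1=[CH:6][CH:3]=[CH:8][CH2:1][S:9](=O)(=O)[CH2:4]1>>N#C[C:7](/[CH:6]=[CH:3]\[CH:8]=[CH2:1])=[CH2:4].O=[S:9]=O`

Each of the two reactions drawn here, read from left to right, is a cheletropic loss of sulfur dioxide from a 2,7-dihydrothiepine 1,1-dioxide to a hexa-1,3,5-triene whose middle double bond is cis along the chain.

The single change between the two structures is the group on C7: the methoxy member carries a methoxy group there, joined through its oxygen, and the cyano member carries a cyano group, joined through its carbon. Each reactant is a seven-membered ring of six carbons and one sulfur. S9 bears two oxygens and stands between the methylene carbons C1 and C4, and the ring holds the double bonds C6-C7 and C8-C3. In both reactions two bonds break, C1-S9 and C4-S9, and S9 leaves the ring with its two oxygens. The carbons rebond along the chain: C1-C8, C3-C6 and C7-C4 each rises to a double bond, while C8-C3 and C6-C7 each drops to a single bond. C7 breaks no bond of its own and makes none to a new partner. It is bound directly to C4, so the changed group sits on the atom next to a carbon that loses its bond to sulfur. The products are sulfur dioxide and an open triene of six chain carbons, C1, C8, C3, C6, C7, C4, with the methoxy or cyano group on C7.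

A barrier means, for both members, the height above the reactant at its lowest located minimum; the barriers are given in electronic energy, all of them at B3LYP-D3(BJ)/def2-SVP; the energies in both media rest on the geometries optimised in the gas phase; gaps of 1.0 kcal/mol or less are left uncalled.

For the methoxy member the barrier in the gas phase is 17.4 kcal/mol, for the cyano member it is 21.0 kcal/mol: the two lie 3.6 kcal/mol apart, and the methoxy member has the lower barrier.

In a conductor-like polarizable continuum model of acetonitrile the barrier is 17.7 kcal/mol for the methoxy member and 22.8 kcal/mol for the cyano member: the two lie 5.1 kcal/mol apart, and the methoxy member has the lower barrier.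

The barriers move by +0.3 kcal/mol for the methoxy member and by +1.8 kcal/mol for the cyano member between the gas phase and the conductor-like model of acetonitrile; the cyano member's barrier less the methoxy member's makes a gap of +3.6 kcal/mol before the change and of +5.1 kcal/mol after, a move of 1.5 kcal/mol.

With 128 pairs of 92 reactions of this class counted, the sizes of the moves have these medians: 1.2 kcal/mol for a barrier, 0.3 kcal/mol for a gap; for eight of ten gaps the move is 0.6 kcal/mol or less; where the gap is called in the gas phase, in 67 pairs, the order holds in the conductor-like model of acetonitrile in 61, turns in none and is too close to call in 6; this pair is one of those counted.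

When a further pair of the class is taken up, the gap in the conductor-like model of acetonitrile is estimated as the gap in the gas phase, plus or minus 0.6 kcal/mol in eight cases of ten; against a gap's 0.3 kcal/mol, a barrier's own median move is 1.2 kcal/mol: twice as much or more; these numbers leave aside how near the continuum model comes to the truth.

This pair's own move of the gap, 1.5 kcal/mol, lies beyond the 0.6 kcal/mol that covers eight cases of ten; the methoxy member has the lower barrier in the gas phase and in the conductor-like model of acetonitrile alike: the order holds.

How often such an estimate holds was counted on some computed cases of the class; for further cases it may hold less often.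

On the same geometries the more reliable ωB97M-V/def2-TZVP gives gas-phase barriers of 34.6 kcal/mol for the methoxy member and 36.9 kcal/mol for the cyano member.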